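Student: Which bonds have to be made and broken in `C[S@@:8](=[O:6])[CH2:9][CH2:3]CC#N>>C[S:8][OH:6].N#CC[CH:3]=[CH2:9]`?

Tutor: The new bond on the product side is H3-O6, and the two bonds that are gone are H3-C3 and C9-S8. As drawn, from left to right, this step is a sulfoxide syn elimination. The reactant `C[S@@:8](=[O:6])[CH2:9][CH2:3]CC#N` is a single open-chain molecule. Its sulfur, S8, is a stereocentre as drawn and bears a methyl group, the oxygen O6 and the chain that starts at C9. C9 and C3 are neighbouring methylene carbons, and H3 is one of the two hydrogens on C3. A further methylene links C3 to the cyano group. One product, `C[S:8][OH:6]`, is a sulfenic acid, with the former H3 on O6; its sulfur-oxygen link, drawn double in the reactant, is drawn single here. The other product is the nitrile `N#CC[CH:3]=[CH2:9]`, in which C9 is the terminal methylene of an alkene. C3-C9 rises to a double bond. Neither product has a stereocentre as drawn.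

Everything here is at B3LYP-D3(BJ)/def2-SVP in the gas phase, the geometries and harmonic frequencies too; throughout this class one molecule becomes two; both reaction energies are differences between the separate, relaxed molecules of the two sides, product side less reactant side. This step's reaction energy is 12.9 kcal/mol in electronic energy and 10.0 kcal/mol with zero-point energy: a correction of -2.9 kcal/mol. Splitting one molecule into two turns some vibrations into free motion; each vibration holds zero-point energy even at absolute zero, and the product side carries less of that energy. Across all classes, over 8,144 computed steps in which one molecule becomes two (none larger than 24 non-hydrogen atoms), the corrections centre on a median of -3.8 kcal/mol, with four in five between -5.0 kcal/mol and -2.4 kcal/mol; a step of an unknown class can go by this: take 3.8 kcal/mol off its electronic reaction energy, give or take 1.4 kcal/mol. Within the class, over 93 counted steps, the correction has its median at -2.9 kcal/mol; -3.2 kcal/mol to -2.5 kcal/mol holds four of five; this step lies inside that range. Knowing the class sharpens the estimate: take 2.9 kcal/mol off the electronic reaction energy of a further step to reach the one with zero-point energy, margin 0.4 kcal/mol, that range's farthest reach from its median; the margins told here describe the correction's spread, not the reaction energy's accuracy. Worked on this step, the rule by the count of molecules gives 9.1 kcal/mol; computed: 10.0 kcal/mol; 0.9 kcal/mol apart, inside the count's margin of 1.4 kcal/mol. The class's rule on this step: 12.9 kcal/mol less 2.9 kcal/mol gives 10.0 kcal/mol, which is the computed value to the tenth; the nearer estimate is the class's.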